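Student: If I quote a barrier for this cycloaddition, how much does the number depend on the level at which it is evaluated?

Tutor: Let us start from the two molecules as drawn. The diene `CCS/[CH:1]=[CH:7]/[CH:8]=[CH2:2]` carries an ethylthio group on C1, while the other end of its four-carbon chain, C2, is a plain methylene end. In between stand C7 and C8. The partner `O=C1OC(=O)[CH:5]=[CH:6]1` is a five-membered anhydride ring, and each of its alkene carbons, C5 and C6, sits next to a carbonyl group. The product is `CCS[C@H:1]1[CH:7]=[CH:8][CH2:2][C@@H:6]2C(=O)OC(=O)[C@H:5]12`. Comparing the two sides, two bonds form: C2-C6 is a new bond and C1-C5 is a new bond. C8-C7 rises to a double bond. C2-C8 drops to a single bond, C7-C1 drops to a single bond, and C6-C5 drops to a single bond. At the saddle point the reacting atoms form a ring of six atoms, and the approach studied is the exo one.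

The saddle point and the minima on both sides were optimised at B3LYP-D3(BJ)/def2-SVP in the gas phase; the other levels are single points on those structures. A word on conventions: unless something else is named, an energy here is an electronic energy at B3LYP-D3(BJ)/def2-SVP in the gas phase, and a barrier is counted from the separated molecules.

What does changing the level do to the barrier of this step? And what does it do to the reaction energy? Take the shifts in the barrier to begin with. Keeping the same name but the other basis set, going from B3LYP-D3(BJ)/def2-SVP to B3LYP-D3(BJ)/def2-TZVP//B3LYP-D3(BJ)/def2-SVP, in electronic energy in the gas phase, raises the barrier, counted from the separated molecules, by 4.4 kcal/mol. For the remaining level, going from B3LYP-D3(BJ)/def2-SVP to M06-2X/6-311+G(d,p)//B3LYP-D3(BJ)/def2-SVP, in electronic energy in the gas phase, raises the barrier, counted from the separated molecules, by 5.6 kcal/mol.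

Now the barriers themselves: with the saddle point and the minima on both sides kept as optimised at B3LYP-D3(BJ)/def2-SVP, the barrier in electronic energy above the separated molecules in the gas phase comes to 4.0 kcal/mol at B3LYP-D3(BJ)/def2-SVP, 8.5 kcal/mol at B3LYP-D3(BJ)/def2-TZVP and 9.7 kcal/mol at M06-2X/6-311+G(d,p).

The reaction energies come in the same order of levels. For the geometry's own level the calculation gives a -44.8 kcal/mol reaction energy in electronic energy between the separate, relaxed molecules of the two sides at B3LYP-D3(BJ)/def2-SVP in the gas phase. Next stands a -35.9 kcal/mol reaction energy in electronic energy between the separate, relaxed molecules of the two sides at B3LYP-D3(BJ)/def2-TZVP//B3LYP-D3(BJ)/def2-SVP in the gas phase. The remaining single point yields a -46.5 kcal/mol reaction energy in electronic energy between the separate, relaxed molecules of the two sides at M06-2X/6-311+G(d,p)//B3LYP-D3(BJ)/def2-SVP in the gas phase.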